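`CCC[C:4]#[N+:5][S-:3].c1cncc([C:2]#[CH:1])c1`

Two bonds have to be made: C4-C2 forms between the carbon of the nitrile sulfide and the substituted carbon of the alkyne, and S3-C1 forms between the sulfur end of the same molecule and the terminal carbon of the alkyne. No bond breaks outright. C4-N5 and C2-C1, each drawn triple in its reactant, stay in place as bonds of the new ring. The whole reaction is `CCC[C:4]#[N+:5][S-:3].c1cncc([C:2]#[CH:1])c1>>CCC[c:4]1[n:5][s:3][cH:1][c:2]1-c1cccnc1`.

One reactant, `CCC[C:4]#[N+:5][S-:3]`, is a nitrile sulfide in which C4, N5 and S3 are joined in that order, with a formal positive charge on N5 and a formal negative charge on S3. C4 bears a propyl group. S3 is terminal and is bonded only to N5. The other reactant, `c1cncc([C:2]#[CH:1])c1`, is a pyridine ring with an ethynyl group on a ring carbon meta to the ring nitrogen. C2 is the alkyne carbon attached to that ring, and C1 is the terminal alkyne carbon, which carries the one hydrogen of the alkyne.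

The product, `CCC[c:4]1[n:5][s:3][cH:1][c:2]1-c1cccnc1`, is an isothiazole that contains every atom of both reactants. Its new ring is five-membered and holds one nitrogen atom and one sulfur atom. Going round this ring, the atoms run C4, N5, S3, C1, C2. The drawn product carries no formal charges. The propyl group stays on C4 and the pyridine ring stays on C2, so the two substituted ring carbons are neighbours, while C1 keeps its hydrogen and lies between S3 and C2. The pyridine ring is drawn unchanged, and its nitrogen takes no part in the bond changes.

For this reaction's class there is a card, counted over 59 reactions that we computed ourselves; as drawn, each is a 1,3-dipolar cycloaddition of a nitrile sulfide to an alkyne, and each has a path that joins its two ends; all of them are computed here along the path that bonds the substituted carbon of the alkyne to the carbon end of the dipole, and vary in the group on the nitrile sulfide's carbon and in the group on the triple bond. Energies are electronic energies at ωB97M-V/def2-TZVP//B3LYP-D3(BJ)/def2-SVP in the gas phase; a barrier counts from the separated molecules. The card's barriers have a median of 6.8 kcal/mol; eight of ten lie between 5.0 kcal/mol and 13.3 kcal/mol. The card's test on itself: each member is left out in turn and given the median of the others; the mean absolute error is 3.2 kcal/mol, and 37% of the estimates lie within two kcal/mol. Made without this reaction, the estimate is 6.8 kcal/mol. The barrier from the calculation itself is 10.0 kcal/mol. Among the card's barriers this one lies inside the span that holds eight of ten. The estimate is 3.2 kcal/mol too low; this miss is about as large as the card's mean error, 3.2 kcal/mol. At the saddle point, C4-C2 measures 2.31 Å to 2.45 Å in eight of ten of the card's reactions, 2.40 Å by the card's estimate and 2.40 Å in the calculation; S3-C1 measures 2.55 Å to 2.75 Å in eight of ten of the card's reactions, 2.65 Å by the card's estimate and 2.55 Å in the calculation. As judged by how far its bonds have changed, the saddle point is early.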